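`[CH2:7]=[S+:5][O-:6].C[C:8](C)=[CH:4]C=O>>C[C:8]1(C)[CH2:7][S:5][O:6][C@@H:4]1C=O`

`[CH2:7]=[S+:5][O-:6].C[C:8](C)=[CH:4]C(F)F>>C[C:8]1(C)[CH2:7][S:5][O:6][C@@H:4]1C(F)F`

The pair shown is made of two reactions of a single class: from left to right as drawn, a 1,3-dipolar cycloaddition of a sulfine (a thiocarbonyl oxide) to an alkene each time.

The single change between the two structures is the group on C4: a formyl group in the formyl member, a difluoromethyl group in the difluoromethyl member. In each member the left-hand side holds two separate molecules. One is the sulfine, in which the methylene carbon C7 is double-bonded to S5, and S5, with a formal positive charge, carries O6, with a formal negative charge. The other is an alkene with the double bond C8-C4; C8 bears two methyl groups, and C4 bears one hydrogen. The right-hand side holds one molecule, a ring of five atoms running C8, C7, S5, O6, C4, with no formal charges. Two bonds form, C7-C8 and O6-C4. The double bonds C7-S5 and C8-C4 each drop to a single bond. The changed group sits directly on an atom whose bonds change: on the left-hand side on the alkene carbon C4, on the right-hand side on the same atom as a ring carbon bonded to O6 and C8.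

A difference of 1.0 kcal/mol or less is too close to call; above that, the lower reaction energy is the more negative or less positive one; the level B3LYP-D3(BJ)/def2-SVP and electronic energy are common to the four reaction energies; both reaction energies are defined alike: the difference between the separate, relaxed molecules of the two sides, with the left-hand side subtracted; in the solvent model no structure is relaxed again: reactants and products stand as optimised in the gas phase.

In the gas phase the formyl member shows a reaction energy of -38.2 kcal/mol, the difluoromethyl member one of -45.7 kcal/mol; the two differ by 7.5 kcal/mol, with the difluoromethyl member the lower.

The formyl member's reaction energy in a conductor-like polarizable continuum model of toluene amounts to -36.2 kcal/mol, the difluoromethyl member's to -43.7 kcal/mol; the difluoromethyl member's reaction energy is the lower of the two, by 7.5 kcal/mol.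

The difference, the difluoromethyl member's reaction energy less the formyl member's, is itself a reaction energy: that of a formal exchange, the difluoromethyl member's reaction run forwards and the formyl member's run backwards.

On going from the gas phase to the conductor-like model of toluene the reaction energy of the formyl member shifts by +2.0 kcal/mol, the one of the difluoromethyl member by +2.0 kcal/mol; the difference is -7.5 kcal/mol both times: unchanged to the tenth.

For 480 pairs from 376 reactions of the class, one reaction energy shifts by 1.8 kcal/mol and a pair's difference by 0.3 kcal/mol (median sizes); in eight pairs out of ten the difference changes by 0.5 kcal/mol at most; for the 374 pairs that can be ranked in the gas phase, the ranking in the conductor-like model of toluene is the same in 364, reversed in none and too close to call in 10; that count includes this pair.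

Given a further pair from this class, the difference in the conductor-like model of toluene can be put equal to the one in the gas phase, a rule that is off by 0.5 kcal/mol or less eight times out of ten; in 364 of the 374 ranked pairs the lower member stays the same; for a single reaction energy the median shift is 1.8 kcal/mol, two times the difference's 0.3 kcal/mol or more; what is measured is the change of medium, not the error of the continuum model.

The rule holds exactly here: the difference is the same to the tenth at both settings; the ranking is the same both times: the difluoromethyl member lies lower in the gas phase and in the conductor-like model of toluene.

How often such an estimate holds was counted on some computed cases of the class; for further cases it may hold less often.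

The def2-SVP basis is too small for the bonds of oxidised sulfur. B3LYP-D3(BJ)/def2-SVP puts the gas-phase reaction energies too low: on the same geometries ωB97M-V/def2-TZVP gives -31.2 kcal/mol for the formyl member and -35.6 kcal/mol for the difluoromethyl member.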